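Start with the groups that sit on the reacting atoms, and here they are as drawn: `CS[C:4](=[S:3])[O:2][CH2:9]/[CH:8]=[CH:6]/c1ccncc1>>CS[C:4]([S:3][C@H:6](c1ccncc1)[CH:8]=[CH2:9])=[O:2]`. What do you see on the left? C4 carries a methylthio group, a double bond to S3 and a single bond to O2. O2 sits on C9, a methylene carbon, and C9 is joined to C8. C8 is joined by a double bond to C6, and C6 carries the pyridine ring, attached through the ring carbon opposite the nitrogen.

Now compare the right side. Which bonds must change? S3-C6 forms and O2-C9 breaks. C4-O2 rises to a double bond, and S3-C4 drops to a single bond. C9-C8 rises to a double bond, and C8-C6 drops to a single bond. The pyridine ring now stands on a carbon that is bonded to S3.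

As drawn, from left to right, this step is a [3,3] rearrangement of an O-allylic thiono compound to the S-allylic thiolo compound, drawn as one step.

The saddle point and the minima on both sides were optimised at B3LYP-D3(BJ)/def2-SVP in gas phase. At that saddle point the reacting atoms form a ring of six atoms, in the shape of a boat. Every other level you will meet today is a single point on those same geometries. So what is open? How high is the barrier, and how far does the number differ from level to level?

Throughout, energies are given in electronic energy at B3LYP-D3(BJ)/def2-SVP in the gas phase and a barrier is counted from the reactant at its lowest located minimum, unless something else is named.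

Let's take the shifts before the barriers. What does another basis set do here? In electronic energy in the gas phase, the change from B3LYP-D3(BJ)/def2-SVP to B3LYP-D3(BJ)/6-31G(d)//B3LYP-D3(BJ)/def2-SVP moves the barrier, counted from the reactant at its lowest located minimum, by 0.9 kcal/mol: the two values count as about the same. And a new functional with a new basis set? In electronic energy in the gas phase, the change from B3LYP-D3(BJ)/def2-SVP to PBE0-D3(BJ)/def2-TZVP//B3LYP-D3(BJ)/def2-SVP raises the barrier, counted from the reactant at its lowest located minimum, by 3.1 kcal/mol. Now the third change, a new functional on the original basis set: in electronic energy in the gas phase, the change from B3LYP-D3(BJ)/def2-SVP to ωB97X-D/def2-SVP//B3LYP-D3(BJ)/def2-SVP raises the barrier, counted from the reactant at its lowest located minimum, by 7.9 kcal/mol.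

What are the barriers themselves? For the geometry's own level, the calculation gives a barrier of 24.6 kcal/mol at B3LYP-D3(BJ)/def2-SVP in the gas phase, in electronic energy, above the reactant at its lowest located minimum. Taking the levels in the same order, you next have a barrier of 23.7 kcal/mol at B3LYP-D3(BJ)/6-31G(d)//B3LYP-D3(BJ)/def2-SVP in the gas phase, in electronic energy, above the reactant at its lowest located minimum. Then comes a barrier of 27.7 kcal/mol at PBE0-D3(BJ)/def2-TZVP//B3LYP-D3(BJ)/def2-SVP in the gas phase, in electronic energy, above the reactant at its lowest located minimum. The list closes with a barrier of 32.5 kcal/mol at ωB97X-D/def2-SVP//B3LYP-D3(BJ)/def2-SVP in the gas phase, in electronic energy, above the reactant at its lowest located minimum.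

And the product end of the step, what does it come to? Keep the same order of levels. You begin with a reaction energy of -6.8 kcal/mol at B3LYP-D3(BJ)/def2-SVP in the gas phase, in electronic energy, between the reactant and the product, each at its lowest located minimum. Beside it stands a reaction energy of -6.1 kcal/mol at B3LYP-D3(BJ)/6-31G(d)//B3LYP-D3(BJ)/def2-SVP in the gas phase, in electronic energy, between the reactant and the product, each at its lowest located minimum. Next you have a reaction energy of -8.8 kcal/mol at PBE0-D3(BJ)/def2-TZVP//B3LYP-D3(BJ)/def2-SVP in the gas phase, in electronic energy, between the reactant and the product, each at its lowest located minimum. The series ends with a reaction energy of -7.2 kcal/mol at ωB97X-D/def2-SVP//B3LYP-D3(BJ)/def2-SVP in the gas phase, in electronic energy, between the reactant and the product, each at its lowest located minimum.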